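`COC[S@@:3](=O)[O:2][CH2:9][CH:8]=[C:1](C)C>>COC[S:3](=O)(=[O:2])[C:1](C)(C)[CH:8]=[CH2:9]`

`C[C:1](C)=[CH:8][CH2:9][O:2][S@:3](=O)C1CC1>>C[C:1](C)([CH:8]=[CH2:9])[S:3](=O)(C1CC1)=[O:2]`

Read from left to right, both reactions drawn here are of one class: each is a [2,3] rearrangement of an allyl sulfinate to an allyl sulfone.

In both reactions the reacting atoms are the same five: S3, O2, C9, C8 and C1. Each reactant is a sulfinate ester in which S3 bears one doubly bonded oxygen and the single-bonded O2. O2 is joined to the methylene carbon C9, C9 to C8, and C8 by a double bond to C1, which carries two methyl groups. In the same step the new bond C1-S3 forms and C9-O2 breaks. C1-C8 drops to a single bond, C8-C9 rises to a double bond, and O2-S3 rises to a double bond. At the transition state these atoms form a ring of five atoms. The one group that is changed stands on S3, an atom that gains a bond: the methoxymethyl member has a methoxymethyl group there, joined through its methylene carbon, and the cyclopropyl member has a cyclopropyl ring, joined through one of its three ring carbons. Each product is a sulfone: S3 bears two doubly bonded oxygens, the changed group and C1. C1 carries the two methyl groups and a vinyl group made up of C8 and C9.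

The barriers are given at B3LYP-D3(BJ)/def2-SVP, in the gas phase, all of them; two barriers that lie 1.0 kcal/mol or less apart count as too close to call; for either member a barrier is the height above the reactant at its lowest located minimum; both kinds of energy rest on the geometries computed at B3LYP-D3(BJ)/def2-SVP, and the harmonic frequencies are computed there too; the free energies are for 298.15 K, each molecule taken as an ideal gas at 1 atm.

For the methoxymethyl member the barrier in electronic energy is 31.3 kcal/mol, for the cyclopropyl member it is 32.1 kcal/mol; with 0.8 kcal/mol between the two, the barriers are too close to call.

The barriers in free energy are 29.5 kcal/mol for the methoxymethyl member and 32.7 kcal/mol for the cyclopropyl member; between the two lies a gap of 3.2 kcal/mol, the methoxymethyl member being the lower.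

The barriers move by -1.8 kcal/mol for the methoxymethyl member and by +0.6 kcal/mol for the cyclopropyl member between electronic energy and free energy; the gap between the two, counted as the cyclopropyl member's barrier less the methoxymethyl member's, changes from +0.8 kcal/mol to +3.2 kcal/mol, by 2.4 kcal/mol.

For the 69 pairs counted in this class, which 54 reactions make up, the sizes of the moves have these medians: 0.6 kcal/mol for a barrier, 0.7 kcal/mol for a gap; for eight of ten gaps the move is 1.3 kcal/mol or less; taken over the 43 pairs whose gap is called in electronic energy: the same order in free energy in 26, the other order in none, too close to call in 17; this pair is one of those counted.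

If a further pair of this class is in question, the gap in free energy is usually found within 1.3 kcal/mol of the gap in electronic energy; a barrier's own median move, 0.6 kcal/mol, does not exceed a gap's 0.7 kcal/mol; these numbers leave aside how near the harmonic treatment comes to the truth.

This pair's own move of the gap, 2.4 kcal/mol, lies beyond the 1.3 kcal/mol that covers eight cases of ten; in electronic energy the two are too close to call; in free energy the methoxymethyl member has the lower barrier.

How often such an estimate holds was counted on some computed cases of the class; for further cases it may hold less often.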